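`COC(=O)[C:7]1=[C:10](C(F)(F)F)[N:8](C)[C:5](=[O:3])[C:4]1=O>>COC(=O)[C:7](/[C:10](C(F)(F)F)=[N:8]/C)=[C:4]=O.[C-:5]#[O+:3]`

`COC(=O)[C:7]1=[C:10](C2CC2)[N:8](C)[C:5](=[O:3])[C:4]1=[O:9]>>COC(=O)[C:7](/[C:10](C1CC1)=[N:8]/C)=[C:4]=[O:9].[C-:5]#[O+:3]`

Read from left to right, both reactions drawn here are of one class: each is a loss of carbon monoxide from a pyrrole-2,3-dione to an imidoylketene.

The single change between the two structures stands on C10: the trifluoromethyl member bears a trifluoromethyl group there, the cyclopropyl member a cyclopropyl group. Each reactant is a pyrrole-2,3-dione, a five-membered ring of one nitrogen atom and four carbon atoms. Going round the ring from the nitrogen, the atoms are N8, C5, C4, C7 and C10, and C10 closes back onto N8. N8 bears a methyl group. C5 is a carbonyl carbon with its oxygen O3, and its neighbour C4 is a second carbonyl carbon. C7 bears a methyl ester group and is joined to C10 by the ring's carbon-carbon double bond. Two bonds break in both members, N8-C5 and C5-C4. No bond forms between previously separate atoms. C5 leaves the ring with O3 as carbon monoxide, and the four atoms left behind open into a chain. N8-C10 rises to a double bond, C7-C10 drops to a single bond, C4-C7 rises to a double bond, and C5-O3 rises to a triple bond. C4 ends as the ketene carbon, doubly bonded to C7 and to its own oxygen. C10 keeps all its neighbours, the changed group among them; it is bonded to N8, the atom that loses C5. The organic product of each member is an imidoylketene, in which C10 bears the changed group and C7 bears the ester group. Carbon monoxide is the second product.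

No lower barrier is named where the two lie within 1.0 kcal/mol; a barrier means, for both members, the height above the reactant at its lowest located minimum; the barriers are given in electronic energy, in the gas phase; each structure is the one optimised at B3LYP-D3(BJ)/def2-SVP, whatever the level of its energy.

At B3LYP-D3(BJ)/def2-SVP, the trifluoromethyl member has a barrier of 43.3 kcal/mol and the cyclopropyl member one of 46.7 kcal/mol, a gap of 3.4 kcal/mol with the trifluoromethyl member as the lower.

The trifluoromethyl member comes to a barrier of 38.6 kcal/mol at B3LYP-D3(BJ)/def2-TZVP, the cyclopropyl member to one of 41.7 kcal/mol; the gap is 3.1 kcal/mol, and the lower barrier is the trifluoromethyl member's.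

Set against B3LYP-D3(BJ)/def2-SVP, B3LYP-D3(BJ)/def2-TZVP moves the trifluoromethyl member's barrier by -4.7 kcal/mol and the cyclopropyl member's by -5.0 kcal/mol: the gap (the cyclopropyl member's barrier less the trifluoromethyl member's) goes from +3.4 kcal/mol to +3.1 kcal/mol and so moves by 0.3 kcal/mol.

Among 202 counted pairs that 139 reactions of the class form, the same change of level moves a barrier by 5.1 kcal/mol in the median and a pair's gap by 0.3 kcal/mol, sizes without sign; eight of ten gaps move by 0.5 kcal/mol or less; the order that is called at B3LYP-D3(BJ)/def2-SVP, in 139 pairs, stands at B3LYP-D3(BJ)/def2-TZVP in 126, is turned round in none and is too close to call in 13; this pair is among those counted.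

If a further pair of this class is in question, carry the gap over from B3LYP-D3(BJ)/def2-SVP to B3LYP-D3(BJ)/def2-TZVP unchanged and allow 0.5 kcal/mol, which covers eight cases of ten; a single barrier is another matter: its median move, 5.1 kcal/mol, is at least twice the gap's, 0.3 kcal/mol; these numbers leave aside how near either level comes to the truth.

This pair's gap moves by 0.3 kcal/mol, within the allowance of 0.5 kcal/mol; and the order stands: the lower barrier is the trifluoromethyl member's at B3LYP-D3(BJ)/def2-SVP and at B3LYP-D3(BJ)/def2-TZVP.

How often such an estimate holds was counted on some computed cases of the class; for further cases it may hold less often.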